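`F[C:9]([CH:1]=[CH2:4])=[CH2:6].COC(=O)[C:5](Cl)=[CH2:7]`

Bonds to settle: C4-C7 forms and C6-C5 forms, two new bonds joining the two molecules. C1-C9 rises to a double bond. C4-C1 drops to a single bond, C9-C6 drops to a single bond, and C7-C5 drops to a single bond. No atom leaves: everything in both molecules ends up in the one product. Whole reaction, labelled: `F[C:9]([CH:1]=[CH2:4])=[CH2:6].COC(=O)[C:5](Cl)=[CH2:7]>>COC(=O)[C@@:5]1(Cl)[CH2:6][C:9](F)=[CH:1][CH2:4][CH2:7]1`.

Molecule one is the diene `C=CC(=C)F`, labelled `F[C:9]([CH:1]=[CH2:4])=[CH2:6]`. Its four carbons run as a chain: C6, C9, C1, C4. C6 and C4 are the methylene ends. C9 and C1 are the inner carbons. C9 carries the fluorine and C1 carries a hydrogen, so the fluorine stands on an inner carbon next to the methylene end C6.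

Molecule two is the alkene `C=C(Cl)C(=O)OC`, labelled `COC(=O)[C:5](Cl)=[CH2:7]`. Two of its carbons react. C7 is a methylene end. C5 carries two groups, the chlorine and the methyl ester group, so both stand directly on a reacting atom. The ester's own bonds stay as drawn.

The product is `COC(=O)[C@]1(Cl)CCC=C(F)C1`, labelled `COC(=O)[C@@:5]1(Cl)[CH2:6][C:9](F)=[CH:1][CH2:4][CH2:7]1`. It is a six-membered carbon ring; going round it, the atoms are C5, C6, C9, C1, C4, C7, and back to C5. C4, C6 and C7 are now ring methylenes. The fluorine is still on C9, which is now a ring alkene carbon, with C1 and its hydrogen as the partner carbon. The chlorine and the ester group both remain on C5, which has four different groups and is drawn as one configuration. C6 is the ring atom between C5 and C9.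

At the transition state the reacting atoms form a ring of six atoms, endo, with the diene s-cis.

43 reactions that we have computed ourselves make up a card of this reaction's class: each, as drawn, a Diels-Alder reaction, each with a path that joins its two ends; all of them are computed here along the path that puts the dienophile's carbonyl, cyano or nitro group endo (under the diene, towards its two inner carbons) and places the carbon that bears it 1,3 to the diene's substituted carbon on the new ring, and pair a 2-substituted open-chain diene with a 1,1-disubstituted alkene. At ωB97M-V/def2-TZVP//B3LYP-D3(BJ)/def2-SVP in the gas phase, all energies are electronic; a barrier counts from the separated molecules. The card's median barrier is 16.9 kcal/mol, and eight of ten of its barriers lie between 14.4 kcal/mol and 19.2 kcal/mol. Tried on its own members, each left out in turn, the median of the others misses the calculated barrier by 1.6 kcal/mol on the mean; 63% of these estimates lie within two kcal/mol. Made without this reaction, the estimate is 16.9 kcal/mol. Calculated, the barrier is 18.4 kcal/mol. That lies inside the span of the card's middle eight tenths. At 1.5 kcal/mol too low, the estimate's miss is about as large as the card's mean error of 1.6 kcal/mol. At the saddle point, for C4-C7 the card's middle eight tenths run from 1.98 Å to 2.11 Å, the card's estimate is 2.04 Å, the calculated length 2.04 Å; for C6-C5 the card's middle eight tenths run from 2.44 Å to 2.68 Å, the card's estimate is 2.56 Å, the calculated length 2.52 Å. By how far its bonds have changed, this is an early transition state.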